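`CO[C@@H:9]1[CH:7]=[C:5](Oc2ccccc2)[C:6]1=O>>CO/[CH:9]=[CH:7]\[C:5](Oc1ccccc1)=[C:6]=O`

`CO[C@H:9]1[CH:7]=[C:5](C=O)[C:6]1=O>>CO/[CH:9]=[CH:7]\[C:5](C=O)=[C:6]=O`

Each of the two reactions drawn here, read from left to right, is an electrocyclic ring opening of a cyclobutenone to a vinylketene.

Both the phenoxy member and the formyl member share one reacting core: a four-membered ring of C5, C6, C7 and C9. In each reactant C6 is a ketone carbon, C5 and C7 are joined by the ring double bond, and C9 is a saturated ring carbon bearing a methoxy group and a hydrogen. C7 bears a hydrogen. The drawn change is the same in both members. The ring bond C6-C9 breaks, and no new bond forms between atoms that were apart. C5-C7 drops to a single bond, C7-C9 rises to a double bond, and C6-C5 rises to a double bond. The one group that is changed sits on C5. In the phenoxy member C5 bears a phenyl ring through an ether oxygen; in the formyl member C5 bears a carbon doubly bonded to oxygen and carrying a hydrogen. C5 is itself a reacting atom: its bonds to C6 and C7 both change order, and it stands next to C6, one end of the breaking bond. Each product is an open chain: C6 is the ketene carbon, doubly bonded to C5 and to its oxygen, and the methoxy group stays on C9.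

The geometries come from B3LYP-D3(BJ)/def2-SVP for both levels; gaps of 1.0 kcal/mol or less are left uncalled; both members' barriers are counted from the reactant at its lowest located minimum; the barriers are told in electronic energy, in the gas phase. At M06-2X/def2-TZVP the calculation gives 40.4 kcal/mol for the phenoxy member and 32.3 kcal/mol for the formyl member, a gap of 8.1 kcal/mol with the formyl member as the lower. The phenoxy member comes to a barrier of 40.7 kcal/mol at ωB97M-V/def2-TZVP, the formyl member to one of 33.3 kcal/mol, a gap of 7.4 kcal/mol with the formyl member as the lower. Going from M06-2X/def2-TZVP to ωB97M-V/def2-TZVP, the barrier of the phenoxy member moves by +0.3 kcal/mol, that of the formyl member by +1.0 kcal/mol; the formyl member's barrier less the phenoxy member's makes a gap of -8.1 kcal/mol before the change and of -7.4 kcal/mol after, a move of 0.7 kcal/mol. With 350 pairs of 307 reactions of this class counted, the same change of level moves a barrier by 0.8 kcal/mol in the median and a pair's gap by 0.2 kcal/mol, sizes without sign; eight of ten gaps move by 0.4 kcal/mol or less; the order that is called at M06-2X/def2-TZVP, in 223 pairs, stands at ωB97M-V/def2-TZVP in 205, is turned round in none and is too close to call in 18; this pair is among those counted. As for a further pair of this class, what the gap is at M06-2X/def2-TZVP serves as the estimate at ωB97M-V/def2-TZVP, and 0.4 kcal/mol is what eight of ten keep within; a barrier by itself moves by 0.8 kcal/mol in the median, at least twice as far as a gap (0.2 kcal/mol); none of these numbers says how accurate either level is. This pair's own move of the gap, 0.7 kcal/mol, lies beyond the 0.4 kcal/mol of eight in ten; and the order stands: the lower barrier is the formyl member's at M06-2X/def2-TZVP and at ωB97M-V/def2-TZVP.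

How often such an estimate holds was counted on some computed cases of the class; for further cases it may hold less often.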